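Which bonds have to be made and broken in `C[c:2]1[n:3][n:8][n:5](-c2cccc(-c3ccco3)c2)[n:4]1>>C[C:2]#[N+:4][N-:5]c1cccc(-c2ccco2)c1.[N:3]#[N:8]`? The step drawn here, read from left to right, is a loss of dinitrogen from a 2,5-disubstituted tetrazole to a nitrile imine.

Two bonds break, C2-N3 and N5-N8. No new bond has to be made: no two atoms that stand apart in the reactant end up joined to each other. Two further bonds, C2-N4 and N8-N3, link the same pairs of atoms on both sides of the arrow, and their drawn order is what differs.

What does the reacting ring look like? In `C[c:2]1[n:3][n:8][n:5](-c2cccc(-c3ccco3)c2)[n:4]1` it is a five-membered ring of one carbon and four nitrogens. Going round it, the atoms are C2, N3, N8, N5 and N4, and N4 closes the ring back onto C2. The two breaking bonds therefore lie on opposite sides of N3 and N8, and this pair of neighbouring nitrogens is cut out of the ring.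

What sits at the reacting atoms? C2 carries a methyl group. N5 carries a phenyl ring, and that ring holds a furan ring at a meta position, joined through the furan carbon next to its oxygen. N3, N8 and N4 carry no substituent.

What is new in the products? The ring is gone. N3 and N8 depart as `N#N`, joined by a triple bond. The open chain `C[C:2]#[N+:4][N-:5]c1cccc(-c2ccco2)c1` has a triple bond between C2 and N4, with a formal positive charge on N4 and a formal negative charge on N5, which keeps its aryl group.

Geometries from B3LYP-D3(BJ)/def2-SVP; on them electronic energies in the gas phase, barriers from the minimum at the reactant end of the path. +7.5 kcal/mol: by so much this step's barrier moves from B3LYP-D3(BJ)/def2-SVP, 39.4 kcal/mol, to ωB97M-V/def2-TZVP, 46.9 kcal/mol. That move has a median of +7.6 kcal/mol in its class (55 steps computed alike) and runs from +7.3 kcal/mol to +7.9 kcal/mol in eight of ten: this step lies inside that span. The barrier at B3LYP-D3(BJ)/def2-SVP with the class's median added came within 0.3 kcal/mol of the barrier at ωB97M-V/def2-TZVP in eight of ten or more of these steps: allow for as much on a next step of the class. This step's own sum, 47.0 kcal/mol, misses its barrier at ωB97M-V/def2-TZVP by 0.1 kcal/mol: within the allowance; with nothing added the two barriers lie 7.5 kcal/mol apart; this step is itself among the 55 steps counted.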